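Student: How high is the barrier for splitting this diamino enimine into an alkyne and an amidine, and what does the saddle point look like?

Let us begin with what the forecaster could see, and what not. It had the drawn structures, the list of bonds that change, the level and the medium. It had no number from any calculation. The reactant is `[H]/N=[C:2](C)/[C:5](N)=[C:1](/C)[NH2:8]`, and the products are `C[C:1]#[C:5]N` and `[H]/N=[C:2](\C)[NH2:8]`. Reading the drawings side by side, N8 is the amino nitrogen on C1 in the reactant and sits on C2 in the amidine product. C2-N8 forms. C5-C2 breaks, and C1-N8 breaks. C5-C1 is drawn double in the reactant and triple in the alkyne product. The four reacting atoms C1, C5, C2 and N8 make a ring of four atoms at the transition state.

Now the reasoning from the structures alone. The forecaster pictured a four-centre fragmentation in a single motion. It reasoned that a four-centre process of this orbital topology should be costly. The forecaster argued that cutting the bond between C5 and C2 would destroy the conjugation of the reactant. It thought that the amino alkyne would be an expensive fragment. The forecaster held that delocalisation in the amidine would recover only part of the cost. It reasoned that the lone pair on N8 should help that nitrogen bond to the imine carbon. On energetic grounds the forecaster expected a transition state that would look like the products, and it expected both cleaving bonds to be stretched there. Of the two cleaving bonds, the forecaster guessed that the carbon-carbon one would be the longer.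

Next, the calculation. A word on conventions is needed here: unless something else is named, an energy here is an electronic energy at B3LYP-D3/TZVP in the gas phase, and a barrier is counted from the reactant as the data set optimised it on its own. The energies are the RGD1 data set's own, at B3LYP-D3/TZVP; the set assigned the saddle point to this reaction with a trained classifier and reports no path followed from it at a DFT level; bond orders and charges are ours, at B3LYP-D3(BJ)/def2-SVP on the data set's geometries. For the geometry, the calculation gives lengths of 1.50 Å for C2-N8 and 1.74 Å for C5-C2 and 2.05 Å for C1-N8 at the transition state. The guess that the carbon-carbon bond would be the longer of the two cleaving bonds does not hold. To ask how far each bond has changed, one definition is needed: by bond order is meant the Wiberg bond order in the IAO basis, by charge the IAO charge, at B3LYP-D3(BJ)/def2-SVP on the data set's geometries. The ring at the saddle point shows a C2-N8 bond order of 0.89 at the transition state, a C5-C2 bond order of 0.59 and a C1-N8 bond order of 0.37. The fourth side of the ring shows a C5-C1 bond order of 1.95. Comparing the two cleaving bonds, the bond order of C1-N8 at the transition state, 0.37, is smaller than that of C5-C2, 0.59. On the share of change, C2-N8 has made 75% of its change in bond order at the transition state, C5-C2 has made 43% of its change in bond order, and C1-N8 has made 67% of its change in bond order. Two comparisons can be drawn: at the transition state, C2-N8 is further along than C5-C2, and C1-N8 is further along than C5-C2 at the transition state. Averaged over the ring, the three forming and breaking bonds have made 62% of their change in bond order on average at the transition state. The charges give C2 with a charge of 0.27 e and N8 with a charge of -0.45 e.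

Then the energies. For the height you asked about, the calculation gives an 80.1 kcal/mol barrier in electronic energy at B3LYP-D3/TZVP in the gas phase (above the reactant as the data set optimised it on its own). Between the two sides it gives a reaction energy of 28.7 kcal/mol in electronic energy at B3LYP-D3/TZVP in the gas phase (between the molecules of the two sides, each as the data set optimised it on its own). For the back reaction it gives a reverse barrier of 51.4 kcal/mol in electronic energy at B3LYP-D3/TZVP in the gas phase (above the separate products, each as the data set optimised it on its own).

Now the verdicts, item by item. On the height: the blind forecast of 58.0 kcal/mol for the barrier in electronic energy at B3LYP-D3/TZVP in the gas phase (above the reactant as the data set optimised it on its own) came out 22.1 kcal/mol too low. On the carbon-carbon bond: the blind forecast of 2.05 Å for C5-C2 at the transition state came out 0.31 Å too long. On the carbon-nitrogen bond that breaks: the forecast of 1.95 Å for C1-N8 came out 0.10 Å too short, which counts as a hit. On the position of the saddle point: the blind forecast that the transition state would be late holds: the saddle point is late.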